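`C[CH2:4][CH2:5][O:7][CH:6]=[O:9]>>C[CH:4]=[CH2:5].[O:7]=[CH:6][OH:9]`

`CC(=O)O[CH2:4][CH2:5][O:7][CH:6]=[O:9]>>CC(=O)O[CH:4]=[CH2:5].[O:7]=[CH:6][OH:9]`

The two reactions drawn here belong to one class: read from left to right, each is an ester pyrolysis (syn elimination of an acid from a carboxylic or carbonic ester).

Both reactions share one reacting core: a formate ester in which O7 joins the formyl carbon C6 to the methylene carbon C5, with the carbonyl oxygen O9 on C6 and the hydrogen H4 on the neighbouring carbon C4. In both, H4-O9 forms, and H4-C4 and C5-O7 break; C4-C5 rises to a double bond, O7-C6 rises to a double bond, and C6-O9 drops to a single bond. At the transition state the reacting atoms form a ring of six atoms. The ester of the propyl member is propyl formate, that of the 2-acetoxyethyl member 2-acetoxyethyl formate. The one changed group sits on C4, an atom whose bond to H4 breaks: a methyl group in the propyl member, an acetoxy group bound through its oxygen in the 2-acetoxyethyl member. Both members give formic acid, alongside propene from the propyl member and vinyl acetate from the 2-acetoxyethyl member.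

Both kinds of energy rest on the geometries computed at B3LYP-D3(BJ)/def2-SVP, and the harmonic frequencies are computed there too; the barriers are given at B3LYP-D3(BJ)/def2-SVP, in the gas phase, all of them; a gap is called only where it is larger than 1.0 kcal/mol; either member's barrier starts from the reactant at its lowest located minimum; for the free energies every molecule counts as an ideal gas at 1 atm and 298.15 K. For the propyl member the barrier in electronic energy is 49.8 kcal/mol, for the 2-acetoxyethyl member it is 52.8 kcal/mol: the two lie 3.0 kcal/mol apart, and the propyl member has the lower barrier. In free energy, the propyl member has a barrier of 44.7 kcal/mol and the 2-acetoxyethyl member one of 46.5 kcal/mol: the propyl member has the lower barrier, by 1.8 kcal/mol. Going from electronic energy to free energy, the barrier of the propyl member moves by -5.1 kcal/mol, that of the 2-acetoxyethyl member by -6.3 kcal/mol; the gap between the two, counted as the 2-acetoxyethyl member's barrier less the propyl member's, changes from +3.0 kcal/mol to +1.8 kcal/mol, by 1.2 kcal/mol. Among 195 counted pairs that 216 reactions of the class form, 4.7 kcal/mol is the median size of a barrier's move and 0.5 kcal/mol that of a gap's; eight of ten gaps move by 1.1 kcal/mol or less; of the 136 pairs whose gap is called in electronic energy, the order in free energy is the same in 125, the reverse in none and too close to call in 11; the count takes in this pair too. With a further pair of the class in view, what the gap is in electronic energy serves as the estimate in free energy, and eight of ten stay within 1.1 kcal/mol of that; a single barrier is another matter: its median move, 4.7 kcal/mol, is at least twice the gap's, 0.5 kcal/mol; how true the harmonic treatment is lies outside these numbers. This pair's gap moves by 1.2 kcal/mol, beyond the allowance of 1.1 kcal/mol; the order of the two holds, with the propyl member the lower in electronic energy as in free energy.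

How often such an estimate holds was counted on some computed cases of the class; for further cases it may hold less often.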